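`CS[C:9](=[S:2])[O:8][CH2:1][CH2:3]c1ccccc1F`

Take the ring of atoms in which the bonds change: at the saddle point it holds six of them, H3, S2, C9, O8, C1 and C3, in that order around the ring. Here is the reaction they belong to: `CS[C:9](=[S:2])[O:8][CH2:1][CH2:3]c1ccccc1F>>CS[C:9]([SH:2])=[O:8].Fc1ccccc1[CH:3]=[CH2:1]`. The step drawn here, read from left to right, is a Chugaev elimination.

What is the molecule on the left? Read `CS[C:9](=[S:2])[O:8][CH2:1][CH2:3]c1ccccc1F` from its methyl end. A methyl group sits on a sulfur atom, and that sulfur sits on C9. C9 also carries S2, doubly bonded as a thiocarbonyl sulfur, and O8, singly bonded. O8 is bonded to the methylene carbon C1, and C1 is joined to C3. C3 holds two hydrogens, H3 among them, and an aryl group. That aryl group is a benzene ring with a fluorine on the carbon next to the one that bears C3.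

What stands on the right? Two molecules. In `CS[C:9](=[O:8])[SH:2]` the methylthio group is still on C9, O8 is now doubly bonded to C9, and S2 is singly bonded to C9 and carries the former H3. In `[CH2:1]=[CH:3]c1ccccc1F`, a fluorostyrene, the same aryl group sits on C3, and C3 and C1 make up the vinyl group.

Which bonds must change, then? One bond forms: H3-S2, the new bond between the hydrogen and the thiocarbonyl sulfur. Two bonds break: H3-C3 and C1-O8. You can follow the hydrogen here: H3 moves from C3 to S2. Break C1-O8 as well, and the reactant parts into two molecules. C3-C1 rises to a double bond. O8-C9 rises to a double bond. C9-S2 drops to a single bond. Count them and you have six bonds, one for each edge of that ring at the saddle point.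

And what do the reacting atoms carry beyond all this? C3 bears the aryl group, with the fluorine on the ring position next to the point of attachment. C1 bears two hydrogens and no other group. C9 bears the methylthio group, and the bond from C9 to that group's sulfur stays a single bond from left to right.

Counted from the minimum at the reactant end of the path, the energies are electronic, at B3LYP-D3(BJ)/def2-SVP in the gas phase; how far a bond has come is measured by the share made of its change in Wiberg bond order from end to end of the path. The step has a barrier of 40.2 kcal/mol and a reaction energy of +6.3 kcal/mol. At the saddle point H3-S2 measures 1.77 Å (bond order 0.35), H3-C3 measures 1.27 Å (bond order 0.54) and C1-O8 measures 2.00 Å (bond order 0.36). The 110 steps of its class, computed alike, have a median of 46% for how far the three forming and breaking bonds have come at the saddle point, and eight of ten lie between 41% and 50%; here it is 46% on the mean: this step lies inside that span. Up to a reaction energy of +5.0 kcal/mol, their median, these steps make up the less uphill half, with saddle points at a median of 44%; the other half at 47%: in this class the bonds have come less far at the saddle points of the less uphill steps; this step is of the more uphill half. Three classes computed alike, in the order of their median reaction energies, each with that median and with the median of how far the bonds have come at its saddle points: 127 steps of the kind a 1,2-shift of hydrogen in a singlet carbene: -55.2 kcal/mol, 48%; 32 steps of the kind a 1,3-dipolar cycloaddition of a nitrone to a thiocarbonyl group: -15.2 kcal/mol, 34%; this step's own class, 110 steps: +5.0 kcal/mol, 46%. On a next step of this step's class allow for 5 points to either side of the class's median: eight of ten or more of its steps lie within that; less far the less uphill that next step is.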